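Notes to self on a four-centre fragmentation. What the forecaster could see: the drawn structures, the list of bonds that change, and what was being asked. What it could not see: any number from the calculation.

The structures first. The reactant is `O=[CH:8][C:6](=O)[CH2:9][CH:4]=O`. C6 is a ketone carbon that carries the formyl carbon C8 on one side and the methylene carbon C9 on the other, and C9 is bonded to a second aldehyde carbon, C4. The products are `O=[C:6]=[CH2:9]` and `O=[CH:8][CH:4]=O`. Setting the two sides next to each other: C6-C8 breaks, C9-C4 breaks, and C8-C4 forms. C9-C6 rises to a double bond. The four reacting atoms C6, C9, C4 and C8 make a four-membered ring at the saddle point.

Now the forecast. The forecaster pictured the formyl carbon as a migrating group that would be bonded strongly to neither partner at the saddle point. It reasoned that a four-centre arrangement enforces poor overlap, so the barrier should be well above those of polar additions. The forecaster thought some relief could come from the aldehyde carbon accepting the migrating group, from the neighbouring carbonyl steadying negative character on the methylene carbon, and from the formyl oxygen spreading charge in the bridging group. The forecaster judged that the arrangement of partial bonds should be roughly symmetric, so the transition state was expected to be central. On the two breaking bonds, both were expected to be clearly stretched, with C9-C4 guessed to be somewhat the longer of the pair.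

Then the calculation.

The energies are electronic energies at B3LYP-D3/TZVP in the gas phase, each side as the set optimised it, each molecule on its own: the energies and the saddle point come from the RGD1 data set, which assigned the saddle point to this reaction with a trained classifier and reports no path followed from it at a DFT level. Ours are the bond orders (Wiberg, IAO basis) and the IAO charges, at B3LYP-D3(BJ)/def2-SVP on the set's geometries.

Geometry before energies. The saddle point shows 1.86 Å for C8-C4 and 1.69 Å for C9-C4 and 2.23 Å for C6-C8 at the transition state. For the two breaking bonds side by side: C6-C8 at the transition state, 2.23 Å, is longer than C9-C4, 1.69 Å. The guess that C9-C4 would be the longer did not hold. The bond orders speak to the same pair: the bond order of C9-C4 at the transition state, 0.69, is larger than that of C6-C8, 0.20. The forming bond comes with a bond order of 0.53 for C8-C4 at the transition state, and the ketene carbon-carbon bond with a bond order of 1.20 for C9-C6.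

On how far each has come: C6-C8 has made 78% of its change in bond order, and C9-C4 has made 30% of its change in bond order. For the new bond, C8-C4 has made 56% of its change in bond order. Two comparisons are worth writing down: at the transition state, C9-C4 is less advanced than C6-C8, and at the transition state, C9-C4 is less advanced than C8-C4. The arrangement of partial bonds is less symmetric than the forecaster expected. Averaged, the three forming and breaking bonds have made 55% of their change in bond order on average at the transition state. The calculation also gives a synchronicity of 0.77 at the transition state.

Charges around the ring, for the record: the calculation gives C9 with a charge of -0.36 e at the transition state and C6 with a charge of 0.48 e. The two glyoxal carbons come out as C4 with a charge of 0.18 e and C8 with a charge of 0.13 e.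

Energies. The calculation gives a 68.6 kcal/mol barrier above the reactant. For the step as a whole it gives a 23.4 kcal/mol reaction energy. For the back reaction it gives a 45.2 kcal/mol reverse barrier above the separate products.

Verdicts, item by item. On the height of the barrier: the blind forecast of 62.0 kcal/mol for the barrier lies 6.6 kcal/mol under the calculated value. On the bond between the ketone carbon and the formyl carbon: the blind forecast of 2.10 Å for C6-C8 at the transition state is 0.13 Å shorter than the calculated value and counts as a hit. On the bond between the methylene carbon and the aldehyde carbon: the forecast of 2.20 Å for C9-C4 is 0.51 Å longer than the calculated value. On the character of the saddle point: the blind forecast that the transition state would be central holds: the transition state is central.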